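The question: in the step `C[CH:5](C)[CH3:1].NO[N:3]=[CH2:9]>>C[C:5](C)=[CH2:1].NO[NH:3][CH3:9]`, which bonds change, how far is the barrier corrected, and what margin does a further step of the class need?

The ring of atoms in which the bonds change has six members at the saddle point: C5, C1, H1, C9, N3 and H5. The class of this step gathers steps that start from two molecules, drawn from a public data set and recomputed at one level, in each of which, as here, a carbon-hydrogen bond forms, a hydrogen-nitrogen bond forms, two carbon-hydrogen bonds break, a carbon-carbon single bond becomes a double bond and a carbon-nitrogen double bond becomes a single bond. The class takes in which changing bonds share an atom and leaves out all else in a structure; in size the members go up to 9 non-hydrogen atoms.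

One molecule is a branched alkane. Its central carbon C5 carries H5, two methyl groups and a third methyl carbon, C1, which carries H1 and two other hydrogens. The other molecule is an imine. Its methylene end C9 is double-bonded to N3, and N3 carries an oxygen that bears an amino group. The two hydrogens that change partner sit on the adjacent carbons C5 and C1, and they end on the two atoms of the imine double bond. C5-H5 breaks and H5-N3 forms. C1-H1 breaks and H1-C9 forms. C5-C1 rises to a double bond, and C9-N3 drops to a single bond. One product is an alkene, in which C1 is now a methylene end and C5 bears two methyl groups. In the other product, C9 is now a methyl group on N3, and N3 bears the former H5 beside the oxygen.

The two barriers are taken from the separated molecules; one level serves throughout, B3LYP-D3(BJ)/def2-SVP in the gas phase, for geometries and harmonic frequencies too; in this class two molecules meet at the saddle point. The energy that vibrations keep at absolute zero, the zero-point energy, differs between starting point and saddle point: that difference is added to the electronic barrier. This step has an electronic barrier of 44.6 kcal/mol; with zero-point energy it stands at 41.1 kcal/mol: a correction of -3.5 kcal/mol. In the 43 steps counted for this class the median correction is -3.1 kcal/mol, four in five from -3.8 kcal/mol to -2.5 kcal/mol; this step's correction lies inside that range. For a further step of the class: its electronic barrier less 3.1 kcal/mol, margin 0.7 kcal/mol: enough in at least four of five counted steps. Applied here the rule yields 41.5 kcal/mol, the calculation 41.1 kcal/mol; that leaves 0.4 kcal/mol, which is inside the margin. On the same geometries the more reliable ωB97M-V/def2-TZVP gives this step an electronic barrier of 54.3 kcal/mol.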